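Which groups sit on or next to the reacting atoms? The step as drawn is `FC(F)[C:3]([CH:6]=[C:4]=[O:7])=[O:5].C[C:8]#[CH:2]>>C[c:8]1[o:5][c:3](C(F)F)[cH:6][c:4](=[O:7])[cH:2]1`. As drawn, from left to right, this step is a [4+2] cycloaddition of an alpha-oxoketene with an alkyne to a 4H-pyran-4-one.

What is each molecule on the left? In `FC(F)[C:3]([CH:6]=[C:4]=[O:7])=[O:5]`, C4 is the ketene carbon: it carries O7 in a double bond and is doubly bonded to C6. C6 bears one hydrogen and joins C3, a ketone carbon that is double-bonded to O5 and bears a difluoromethyl group. The partner `C[C:8]#[CH:2]` is a terminal alkyne, with a methyl group on C8 and one hydrogen on C2.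

What stands on the right? The product `C[c:8]1[o:5][c:3](C(F)F)[cH:6][c:4](=[O:7])[cH:2]1` is a six-membered ring with one oxygen in the ring. That oxygen, O5, lies between the methyl-bearing C8 and the difluoromethyl-bearing C3, and C4 carries O7 outside the ring.

Which bonds are new, and which are gone? Two bonds form: O5-C8 closes the ring on one side, and C4-C2 is the new bond on the other. No bond breaks outright. Among the bonds already present, O5-C3 drops to a single bond, C3-C6 rises to a double bond, C6-C4 drops to a single bond, and the triple bond C8-C2 becomes a double bond.

The comparison is of electronic energies in the gas phase; a reaction energy is the difference between the separate, relaxed molecules of the two sides; the geometries come from B3LYP-D3(BJ)/def2-SVP and stay the same at both levels. The reaction energy of this step is -57.6 kcal/mol at B3LYP/def2-SVP, -62.8 kcal/mol at B3LYP-D3(BJ)/def2-SVP: a shift of -5.2 kcal/mol. Within the class, over 277 counted steps, the shift has a median of -6.0 kcal/mol, eight of ten from -7.2 kcal/mol to -4.8 kcal/mol; this step, one of those counted, lies inside that span. As to a further step of the class, take 6.0 kcal/mol off its reaction energy at B3LYP/def2-SVP to estimate the one at B3LYP-D3(BJ)/def2-SVP, usually to within 1.2 kcal/mol, as far as that span reaches from the median; that margin is on the change of level alone. On this step: -57.6 kcal/mol less 6.0 kcal/mol gives -63.6 kcal/mol; at B3LYP-D3(BJ)/def2-SVP the calculation gives -62.8 kcal/mol; 0.8 kcal/mol apart, inside the margin.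

How often such an estimate holds was counted on some computed cases of the class; for further cases it may hold less often.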